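`COC(=O)[CH2:3][C:9](C)(C)[N+:2](C)(C)[O-:6]`

C9 carries two methyl groups and the nitrogen N2, and N2 in turn bears two further methyl groups and the oxygen O6; the neighbouring carbon C3 carries the methyl ester group and two hydrogens, one of them H3: `COC(=O)[CH2:3][C:9](C)(C)[N+:2](C)(C)[O-:6]>>COC(=O)[CH:3]=[C:9](C)C.C[N:2](C)[OH:6]`. The step drawn here, read from left to right, is a Cope elimination. The reactant `COC(=O)[CH2:3][C:9](C)(C)[N+:2](C)(C)[O-:6]` is an amine oxide, with a formal positive charge on N2 and a formal negative charge on O6, and it is neutral as a whole. One molecule gives two. The product `COC(=O)[CH:3]=[C:9](C)C` is an unsaturated methyl ester, and the product `C[N:2](C)[OH:6]` is dimethylhydroxylamine, in which neither N2 nor O6 bears a formal charge. H3 passes from C3 to O6: H3-C3 breaks, and H3-O6 forms as a new bond at the oxygen that bore the negative charge. C9-N2 breaks as well, which parts the nitrogen, with its two methyl groups and its oxygen, from the carbon chain. C3-C9 rises to a double bond. C3 is bonded directly to the carbonyl carbon of the ester, so the new double bond stands next to the carbonyl group. The two levels differ in how the energy is computed, not in the structures: the geometries are those of B3LYP-D3(BJ)/def2-SVP; reaction energies are differences between the separate, relaxed molecules of the two sides; electronic energies in the gas phase are used throughout. For this step the calculation gives a reaction energy of 1.6 kcal/mol at B3LYP-D3(BJ)/def2-SVP and of -3.2 kcal/mol at B3LYP-D3(BJ)/def2-TZVP; the shift is -4.8 kcal/mol; the reaction energy's sign turns between the two levels. For this class (81 counted steps), the median shift is -3.1 kcal/mol, with eight of ten between -4.4 kcal/mol and -2.0 kcal/mol; not among those counted, this step lies under that span. On a further step of the class, take 3.1 kcal/mol off the value at B3LYP-D3(BJ)/def2-SVP, and the result estimates that step's reaction energy at B3LYP-D3(BJ)/def2-TZVP, give or take 1.3 kcal/mol, that span's farthest reach from its median; it is the shift's spread that the margin measures: how near either level comes to the true value is another matter. On this step: 1.6 kcal/mol less 3.1 kcal/mol gives -1.5 kcal/mol, where B3LYP-D3(BJ)/def2-TZVP gives -3.2 kcal/mol; the difference, 1.7 kcal/mol, is outside the margin; taken over unchanged, the value at B3LYP-D3(BJ)/def2-SVP would lie 4.8 kcal/mol from the one at B3LYP-D3(BJ)/def2-TZVP. On the same geometries the more reliable ωB97M-V/def2-TZVP gives this step a reaction energy of +2.5 kcal/mol. In electronic energy the step is therefore uphill, not downhill.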